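Student: In `N[C:7](N)=[N:3][C:5](=O)[CH2:4]O>>N[C:7](N)([N:3]=[C:5]=O)[CH2:4]O`, what has to be made and broken, and how far is the barrier corrected?

Tutor: C4-C7 has to be made and C4-C5 has to be broken. The class of this step gathers steps that start from one molecule, drawn from two public data sets and recomputed at one level, in each of which, as here, a carbon-carbon bond forms, a carbon-carbon bond breaks, a carbon-nitrogen single bond becomes a double bond and a carbon-nitrogen double bond becomes a single bond. The class takes in which changing bonds share an atom and leaves out all else in a structure; in size the members go up to 10 non-hydrogen atoms. Start with the reactant, a guanidine with an acyl group on one nitrogen. C7 is the guanidine carbon: it bears two amino groups and is double-bonded to N3. N3 carries no hydrogen and links C7 to C5, the carbonyl carbon, which bears a doubly bonded oxygen. C4 is a methylene carbon bonded to C5, and it carries a hydroxyl group. The chain of heavy atoms therefore runs from C7 through N3 and C5 to C4, and these four are the reacting atoms. At the saddle point they form a ring of four atoms, closed by the contact between C4 and C7. C5-N3 rises to a double bond and C7-N3 drops to a single bond. The product is an isocyanate: C5 now bears N3 and the oxygen, each through a double bond, and C7 is a saturated carbon bearing two amino groups, N3 and C4, the methylene carbon with its hydroxyl group.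

The two barriers told here count from the minimum at the reactant end of the path; in this class one molecule passes through the saddle point; all at B3LYP-D3(BJ)/def2-SVP in the gas phase, the geometries and harmonic frequencies too. At absolute zero the vibrations still hold energy, the zero-point energy; its change up to the saddle point corrects the electronic barrier. A correction of -2.5 kcal/mol leads from this step's barrier of 65.9 kcal/mol in electronic energy to 63.4 kcal/mol with zero-point energy. In the 139 steps counted for this class the median correction is -2.6 kcal/mol, four in five from -3.7 kcal/mol to -1.7 kcal/mol; this step's correction lies inside that range. With 2.6 kcal/mol taken off, the electronic barrier met the barrier with zero-point energy within 1.1 kcal/mol in at least four of five counted steps; the same serves for a further step of the class. 65.9 kcal/mol less 2.6 kcal/mol leaves 63.3 kcal/mol; computed: 63.4 kcal/mol; the gap, 0.1 kcal/mol, lies inside the margin.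

How often such an estimate holds was counted on some computed cases of the class; for further cases it may hold less often.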